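`CC(=O)[N-:8][N+:4](C)=[CH2:2].C1CC1[CH:3]=[CH2:7]>>CC(=O)[N:8]1[N:4](C)[CH2:2][C@@H:3](C2CC2)[CH2:7]1`

`CC(=O)[N-:8][N+:4](C)=[CH2:2].C=CC[CH:3]=[CH2:7]>>C=CC[C@H:3]1[CH2:2][N:4](C)[N:8](C(C)=O)[CH2:7]1`

Taken from left to right as drawn, the one reaction is a 1,3-dipolar cycloaddition of an azomethine imine to an alkene and so is the other.

The left-hand side of the cyclopropyl member and of the allyl member holds one and the same azomethine imine: a chain of C2, N4 and N8, with a methyl group on N4 and an acetyl group on N8. C2 is a methylene end doubly bonded to N4, which bears the positive formal charge; N8 bears the negative one. The second molecule on that side is, in each member, an alkene with C3 as its substituted carbon and C7 as its methylene end. The right-hand side of each member is one neutral molecule built around a five-membered ring with two adjacent nitrogen atoms. In both members C2-C3 and N8-C7 are each a new bond, and these close that ring; C2-N4 drops to a single bond, and C3-C7 drops to a single bond. The changed group stands directly on C3, an atom whose bonds change, on both sides; on the right-hand side C3 is a ring atom between C2 and C7. In the cyclopropyl member the group is a cyclopropyl ring, joined to C3 through one of its ring carbons. In the allyl member it is an allyl group, joined to C3 through its methylene carbon, with its own double bond further off.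

A reaction energy is, for both members, the difference between the separate, relaxed molecules of the two sides, left-hand side subtracted from right-hand side; the four reaction energies are electronic energies, computed at B3LYP-D3(BJ)/def2-SVP; the structures of reactants and products were optimised once, in the gas phase, and both media use them; reaction energies are ranked with their signs, the more negative being the lower, and not ranked at 1.0 kcal/mol or less apart.

Taken in the gas phase, the reaction energy is -46.3 kcal/mol in the cyclopropyl member's case and -48.2 kcal/mol in the allyl member's; the difference comes to 1.9 kcal/mol, and the lower value belongs to the allyl member.

In a conductor-like polarizable continuum model of acetonitrile, -43.5 kcal/mol is computed as the reaction energy of the cyclopropyl member, -45.6 kcal/mol as that of the allyl member; the two differ by 2.1 kcal/mol, with the allyl member the lower.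

Run the allyl member's reaction forwards and the cyclopropyl member's backwards, on paper: the energy of that exchange is the allyl member's reaction energy less the cyclopropyl member's.

Putting the conductor-like model of acetonitrile in place of the gas phase shifts the cyclopropyl member's reaction energy by +2.8 kcal/mol and the allyl member's by +2.6 kcal/mol; the difference reads -1.9 kcal/mol in the gas phase and -2.1 kcal/mol in the conductor-like model of acetonitrile and so changes by 0.2 kcal/mol.

From 146 reactions of this class 113 pairs were formed and counted: one reaction energy shifts by 4.2 kcal/mol and a pair's difference by 1.0 kcal/mol (median sizes); in eight pairs out of ten the difference changes by 1.7 kcal/mol at most; a lower member can be named in the gas phase in 82 pairs: in the conductor-like model of acetonitrile the same member is lower in 71, the other in 1, and the call is too close in 10; this pair is part of that count.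

For one more pair from the class, take the difference as it stands in the gas phase and use that value in the conductor-like model of acetonitrile: eight pairs out of ten stay within 1.7 kcal/mol; of the 82 ranked pairs the ranking survives in 71; the 1.0 kcal/mol of a difference compares with 4.2 kcal/mol for a reaction energy on its own: at least double; whether the continuum model is right in itself, these counts do not say.

This pair's own difference changes by 0.2 kcal/mol between the two settings, within the rule's 1.7 kcal/mol; in the gas phase as in the conductor-like model of acetonitrile, the lower reaction energy belongs to the allyl member.

How often such an estimate holds was counted on some computed cases of the class; for further cases it may hold less often.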